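`[N-:5]=[N+:2]=[O:8].COCC[C:1]#[CH:9]`

O8-C1 and N5-C9: are these the bonds you have to make, and what do you have to break? Read it off the drawing: `[N-:5]=[N+:2]=[O:8].COCC[C:1]#[CH:9]>>COCC[c:1]1[o:8][n:2][n:5][cH:9]1`. The step drawn here, read from left to right, is a 1,3-dipolar cycloaddition of nitrous oxide to an alkyne.

On the left you have two molecules. Nitrous oxide is a chain of three atoms, N5, N2 and O8, drawn with a negative charge on N5 and a positive charge on N2. Its partner is a terminal alkyne with a triple bond between C1 and C9; C1 carries a methoxyethyl chain and C9 carries a hydrogen. What stands on the right? One molecule, an oxadiazole, whose five-membered ring runs through O8, N2, N5, C9 and C1. Which bonds are new? O8-C1 forms, and N5-C9 forms. And which are gone? No bond breaks as drawn, but you lose one bond of a multiple bond in two places: O8-N2 drops to a single bond, and C1-C9 drops to a double bond. The product is drawn with no formal charge on N5 or N2.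

Everything here is at B3LYP-D3(BJ)/def2-SVP in the gas phase, the geometries and harmonic frequencies too; both reaction energies are differences between the separate, relaxed molecules of the two sides, product side less reactant side; the class is one in which two molecules become one. The electronic reaction energy of this step, -47.1 kcal/mol, becomes -43.2 kcal/mol with zero-point energy: the correction amounts to +3.9 kcal/mol. Zero-point energy is what vibrations hold even at absolute zero, and the correction is its change from the reactant side to the product side; where two molecules join, part of their translation and rotation turns into new vibrations, which add to the product side's zero-point energy. Class aside, over 30,156 computed steps in which two molecules become one, none larger than 28 non-hydrogen atoms, the middle one of the corrections is +4.5 kcal/mol; four in five stay between +3.4 kcal/mol and +5.6 kcal/mol; where no class is known, the rule by the count of molecules serves: add 4.5 kcal/mol to the electronic reaction energy and keep a margin of 1.1 kcal/mol. That margin comes from the classes counted, most of them cycloadditions, and holds less often outside them. Counting this class alone, 119 steps give a median correction of +3.6 kcal/mol, four in five between +3.3 kcal/mol and +3.8 kcal/mol; the step told here stands over that range. With the class known, add 3.6 kcal/mol to a further step's electronic reaction energy to get the one with zero-point energy, with a margin of 0.3 kcal/mol, that range's farthest reach from its median, which covers at least four in five of the counted steps; it is the correction's spread that the margin measures: how accurate the reaction energy is at this level is another matter. For this step the count of molecules alone leads to -42.6 kcal/mol, the calculation to -43.2 kcal/mol: a gap of 0.6 kcal/mol, inside the count's margin of 1.1 kcal/mol. By the class's median, -47.1 kcal/mol plus 3.6 kcal/mol, the estimate for this step is -43.5 kcal/mol: a gap of 0.3 kcal/mol to the computed -43.2 kcal/mol, inside the class's margin of 0.3 kcal/mol; on this step the class's rule is the closer of the two; a step beyond the end of the class's range that lies nearer the median can still lie inside the class's margin, which is that range's longer side.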